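Which bonds have to be made and broken in `CC(C)C[C:3](/[CH:5]=[N:8]/C)=[CH:7]/[O:2][C:4](C)=O>>CC(C)C/[C:3](=[CH:5]/[N:8](C)[C:4](C)=O)[CH:7]=[O:2]`? N8-C4 forms and O2-C4 breaks. The step drawn here, read from left to right, is a 1,5-shift of an acyl group from oxygen to nitrogen.

What stands at the reacting atoms in the reactant? C4 is the carbonyl carbon of an acetyl group: it bears a methyl group and a carbonyl oxygen, and its single bond to O2 makes the reactant an enol ester. O2 is bonded to C7, a carbon with one hydrogen, and C7 is joined by a double bond to C3. C3 carries an isobutyl group and has a single bond to C5. C5 also has one hydrogen and is joined by a double bond to N8, an imine nitrogen that bears a methyl group.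

How do the atoms between N8 and O2 connect the two ends? They form an open chain of single and double bonds: N8, C5, C3, C7, O2, with C4 attached at the oxygen end.

Which bonds of that chain change? C7-O2 rises to a double bond. C3-C7 drops to a single bond. C5-C3 rises to a double bond. N8-C5 drops to a single bond.

What is new in the product? N8 now bears the acetyl group beside its methyl group and C5, so the nitrogen is an amide nitrogen. C7, with its hydrogen, is an aldehyde carbon, and O2 is its carbonyl oxygen. C3 keeps the isobutyl group.

The geometries come from B3LYP-D3(BJ)/def2-SVP; the barriers, electronic energies in the gas phase, count from the reactant at its lowest located minimum. This step's barrier is 16.6 kcal/mol at M06-2X/def2-TZVP and 15.8 kcal/mol at ωB97M-V/def2-TZVP: it moves by -0.8 kcal/mol. The class's own record, 64 steps computed alike: a median move of -0.8 kcal/mol, eight of ten from -1.8 kcal/mol to -0.5 kcal/mol: this step lies inside that span. What to allow for on a next step of this class computed alike: 1.0 kcal/mol around the barrier at M06-2X/def2-TZVP with the class's median added, as in eight of ten or more of these steps. Tried on this step: 15.8 kcal/mol expected, 15.8 kcal/mol found at ωB97M-V/def2-TZVP: off by 0.0 kcal/mol, inside the allowance.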